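Which bonds change in the step `C[CH:9](N[CH:4]=[O:1])[CH:8]=O>>C[CH:9]1N[CH:4]1[O:1][CH:8]=O`, and how far is its barrier corrected? C9 bears a methyl group, a hydrogen, the nitrogen and the aldehyde carbon C8; C4 is the formyl carbon on that nitrogen, with O1 as its carbonyl oxygen and one hydrogen. The bonds that change in this step: a carbon-carbon bond forms, a carbon-oxygen bond forms, a carbon-carbon bond breaks and a carbon-oxygen double bond becomes a single bond; the members of its class, steps that start from one molecule, drawn from two public data sets and recomputed here, share this pattern. Of a structure only the changing bonds, and which of them have an atom in common, decide on membership; 10 non-hydrogen atoms is the largest member's size. The reactant is one open-chain molecule, a formamide of an amino aldehyde, and the nitrogen between C4 and C9 also bears a hydrogen. C8 bears a hydrogen and a second carbonyl oxygen. C9-C8 breaks, and C8 is taken up by O1: C8-O1 forms. C4-O1 drops to a single bond. C4-C9 forms, the new link between the two carbons on the nitrogen. At the saddle point C4, C9, C8 and O1 make up a ring of four atoms. The product is an aziridine: C4, C9 and the nitrogen stand in a new ring of three atoms. In that ring C9 bears the methyl group and C4 bears O1, and O1 carries C8 as a formate ester. The two barriers told here count from the minimum at the reactant end of the path; in this class one molecule passes through the saddle point; all at B3LYP-D3(BJ)/def2-SVP in the gas phase, the geometries and harmonic frequencies too. No vibration is ever at rest; what all of them keep at absolute zero is the zero-point energy, and its change enters the barrier. A correction of -1.5 kcal/mol leads from this step's barrier of 90.7 kcal/mol in electronic energy to 89.2 kcal/mol with zero-point energy. In the 118 steps counted for this class the median correction is -2.3 kcal/mol, four in five from -3.8 kcal/mol to -1.5 kcal/mol; this step's correction lies at the upper end of that range. A margin of 1.5 kcal/mol around the electronic barrier less 2.3 kcal/mol took in at least four in five of these steps: keep it for a further step. Applied here the rule yields 88.4 kcal/mol, the calculation 89.2 kcal/mol; that leaves 0.8 kcal/mol, which is inside the margin.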